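Let us begin with the bonds, and you can keep the labelled equation in view while we do: `C[C:5]1=[CH:4][NH:2][C:9](=O)C1>>[H]/[N:2]=[CH:4]/[C@@:5]1(C)C[C:9]1=O`. One bond forms, C5-C9. One bond breaks, N2-C9. Beside these, C4-N2 rises to a double bond and C5-C4 drops to a single bond.

What does that do to the skeleton? The reactant `C[C:5]1=[CH:4][NH:2][C:9](=O)C1` is a ring of five atoms in which N2 is joined to the carbonyl carbon C9 on one side and to C4 on the other. C5 carries the methyl group and is linked to C9 through a methylene group. In the product `[H]/[N:2]=[CH:4]/[C@@:5]1(C)C[C:9]1=O` the nitrogen has left the ring. C5, the methylene carbon and C9 now make a ring of three carbon atoms that keeps the carbonyl oxygen on C9. C4 and N2 stand outside that ring as an imine arm on C5.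

Which atoms take part at the saddle point? N2, C4, C5 and C9, and there the reacting atoms form a ring of four atoms. The carbonyl carbon C9 is handed over from N2 to C5 across this ring.

Where were the structures found? The saddle point and the minima on both sides of it were optimised at B3LYP-D3(BJ)/def2-SVP, in the gas phase. Every other level you will hear about today is a single point on those structures.

Now the questions. How high is the barrier of this step? How far does the product lie from the reactant in energy? And what becomes of these numbers when another level is put on the same structures?

One convention comes in front of the energies: unless something else is named, an energy here is an electronic energy at B3LYP-D3(BJ)/def2-SVP in the gas phase, and a barrier is counted from the minimum at the reactant end of the path. For the climb to the saddle point, the optimisation level returns a barrier of 72.6 kcal/mol in electronic energy above the minimum at the reactant end of the path at B3LYP-D3(BJ)/def2-SVP in the gas phase. For the whole step the calculation finds a reaction energy of 51.8 kcal/mol in electronic energy between the minima at the two ends of the path at B3LYP-D3(BJ)/def2-SVP in the gas phase.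

What is left when you take the dispersion term away and keep everything else? You obtain a barrier of 72.7 kcal/mol in electronic energy above the minimum at the reactant end of the path at B3LYP/def2-SVP//B3LYP-D3(BJ)/def2-SVP in the gas phase. As for the shift, at B3LYP-D3(BJ)/def2-SVP, in electronic energy, the D3(BJ) dispersion term moves the barrier, counted from the minimum at the reactant end of the path, by 0.1 kcal/mol, which counts as about the same. The product end of the path then comes with a reaction energy of 51.8 kcal/mol in electronic energy between the minima at the two ends of the path at B3LYP/def2-SVP//B3LYP-D3(BJ)/def2-SVP in the gas phase.

Next in line is the first of the two single points with the other basis set. Here you have a barrier of 72.3 kcal/mol in electronic energy above the minimum at the reactant end of the path at M06-2X/def2-TZVP//B3LYP-D3(BJ)/def2-SVP in the gas phase. Against the geometry's own level, in electronic energy in the gas phase, the change from B3LYP-D3(BJ)/def2-SVP to M06-2X/def2-TZVP//B3LYP-D3(BJ)/def2-SVP moves the barrier, counted from the minimum at the reactant end of the path, by 0.3 kcal/mol, which counts as about the same. For the step as a whole this single point yields a reaction energy of 49.3 kcal/mol in electronic energy between the minima at the two ends of the path at M06-2X/def2-TZVP//B3LYP-D3(BJ)/def2-SVP in the gas phase.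

And the last level? It delivers a barrier of 72.0 kcal/mol in electronic energy above the minimum at the reactant end of the path at ωB97M-V/def2-TZVP//B3LYP-D3(BJ)/def2-SVP in the gas phase, and for the step a reaction energy of 50.0 kcal/mol in electronic energy between the minima at the two ends of the path at ωB97M-V/def2-TZVP//B3LYP-D3(BJ)/def2-SVP in the gas phase. How does its barrier stand against the optimisation level? In electronic energy in the gas phase, the change from B3LYP-D3(BJ)/def2-SVP to ωB97M-V/def2-TZVP//B3LYP-D3(BJ)/def2-SVP moves the barrier, counted from the minimum at the reactant end of the path, by 0.6 kcal/mol, which counts as about the same.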